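`CC(C)/[CH:1]=[S+:6]/[O-:8].C/[CH:7]=[CH:5]/c1ccco1>>CC(C)[C@@H:1]1[S:6][O:8][C@@H:7](C)[C@@H:5]1c1ccco1`

`CC(C)/[CH:1]=[S+:6]/[O-:8].CC/[CH:5]=[CH:7]/C>>CC[C@H:5]1[C@@H:1](C(C)C)[S:6][O:8][C@@H:7]1C`

The two reactions drawn here belong to one class: read from left to right, each is a 1,3-dipolar cycloaddition of a sulfine (a thiocarbonyl oxide) to an alkene.

The two structures differ at one position: C5 of the alkene carries a 2-furyl ring in the 2-furyl member and an ethyl group in the ethyl member. The dipole is the same molecule in both, a sulfine in which C1 bears an isopropyl group and a hydrogen and is double-bonded to S6, and S6 carries O8; the formal charges are positive on S6 and negative on O8. In the alkene the double bond lies between C5 and C7, and C7 bears a methyl group and a hydrogen. In both members two bonds form, C1-C5 and O8-C7: the carbon end of the dipole joins C5, and the oxygen end joins C7. No bond breaks as drawn; C1-S6 drops to a single bond, and C5-C7 drops to a single bond. The varied group stands directly on C5, an atom that receives a new bond. The 2-furyl ring is attached through its carbon next to the ring oxygen, the ethyl group through its methylene carbon. Each product is a saturated ring of five atoms, C1, S6, O8, C7 and C5, with isopropyl on C1, methyl on C7 and the varied group on C5.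

No lower barrier is named where the two lie within 1.0 kcal/mol; for either member a barrier is the height above the separated molecules; all barriers here come from one level, B3LYP-D3(BJ)/def2-SVP, in the gas phase; one set of geometries, from B3LYP-D3(BJ)/def2-SVP, serves both kinds of energy, and the harmonic frequencies come from there too; a zero-point-corrected energy holds the electronic energy and the zero-point energy of the harmonic vibrations.

The 2-furyl member comes to a barrier of 5.4 kcal/mol in electronic energy, the ethyl member to one of 8.1 kcal/mol: the two lie 2.7 kcal/mol apart, and the 2-furyl member has the lower barrier.

In the zero-point-corrected energy the calculation gives 6.7 kcal/mol for the 2-furyl member and 9.7 kcal/mol for the ethyl member, a gap of 3.0 kcal/mol with the 2-furyl member as the lower.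

From electronic energy to the zero-point-corrected energy the 2-furyl member's barrier moves by +1.3 kcal/mol and the ethyl member's by +1.6 kcal/mol; the gap, the ethyl member's barrier less the 2-furyl member's, goes from +2.7 kcal/mol to +3.0 kcal/mol: a move of 0.3 kcal/mol.

With 436 pairs of 356 reactions of this class counted, the same change of the kind of energy moves a barrier by 1.5 kcal/mol in the median and a pair's gap by 0.1 kcal/mol, sizes without sign; eight of ten gaps move by 0.3 kcal/mol or less; among the 297 pairs with a called gap in electronic energy the order is the same in the zero-point-corrected energy for 288, the other way round for none and too close to call for 9; the count takes in this pair too.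

Where a further pair of the class comes in, the gap in electronic energy carries over to the zero-point-corrected energy as it is, within 0.3 kcal/mol in eight cases of ten; against a gap's 0.1 kcal/mol, a barrier's own median move is 1.5 kcal/mol: twice as much or more; these numbers leave aside how near the harmonic treatment comes to the truth.

Here the gap moves by 0.3 kcal/mol, which is within the allowance of 0.3 kcal/mol; and the order stands: the lower barrier is the 2-furyl member's in electronic energy and in the zero-point-corrected energy.

How often such an estimate holds was counted on some computed cases of the class; for further cases it may hold less often.

The def2-SVP basis is too small for the bonds of oxidised sulfur. Outside that comparison, on the same geometries, the more reliable ωB97M-V/def2-TZVP gives electronic barriers of 16.3 kcal/mol for the 2-furyl member and 19.3 kcal/mol for the ethyl member.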